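Partner A is `[N-:1]=[N+:9]=[NH:7]`, which bears N1, N7 and N9, and partner B is `[CH2:6]=O`, which bears H6 and C6. In partner A three nitrogen atoms stand in a chain: N1 at one end carries the formal negative charge, N9 in the middle the positive one, and N7 at the other end carries a hydrogen. In partner B the carbon C6 is doubly bonded to oxygen and carries two hydrogens, of which H6 is the one that moves. The product `[H]/N=N\NC=O` keeps the carbonyl group and the chain of three nitrogens. To reach it from the labelled reaction `O=[CH2:6].[N-:1]=[N+:9]=[NH:7]>>O=[CH:6][NH:7]/[N:9]=[N:1]\[H]`, two bonds are made and one is given up. N7-C6 forms, which ties the carbonyl carbon to the nitrogen that already bears a hydrogen. N1-H6 forms at the opposite end of the chain. C6-H6 breaks. The atoms N1, N9, N7, C6 and H6 thereby close a ring of five atoms at the transition state, with the hydrogen passing from carbon to nitrogen across it.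

How do the three reacting contacts stand at the saddle point? The calculation gives 1.37 Å for N1-H6 and 2.01 Å for N7-C6 and 1.32 Å for C6-H6 at the transition state. For reference, the path starts from a C6-H6 distance of 1.12 Å at the reactant end of the path, and it ends with an N1-H6 distance of 1.04 Å at the product end of the path and an N7-C6 distance of 1.39 Å. How far has each bond come in terms of bond order? For this question, bond orders are Wiberg bond orders in the IAO basis and charges are IAO charges, at B3LYP-D3(BJ)/def2-SVP. By that measure N1-H6 has made 44% of its change in bond order at the transition state, N7-C6 has made 33% of its change in bond order and C6-H6 has made 43% of its change in bond order. As for the two new bonds, the bond order of N1-H6 at the transition state, 0.40, and that of N7-C6, 0.38, are about the same. Where between the two ends does this place the transition state? According to the calculation, the saddle point is central, and the path runs in one stage.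

Does electron density pass from one partner to the other? The calculation finds that partner A has taken up 0.11 e of charge at the transition state.

What does it cost to bring each partner into the shape it has in the five-membered ring? For the energies, barriers are counted from the complex of the two partners; unless something else is named they are given in electronic energy, in the gas phase, at ωB97M-V/def2-TZVP//B3LYP-D3(BJ)/def2-SVP. The calculation finds that the electronic distortion energy of partner B at B3LYP-D3(BJ)/def2-SVP in the gas phase, 16.1 kcal/mol, is smaller than that of partner A, 37.7 kcal/mol. The balance is that the 37.7 kcal/mol of electronic energy to distort partner A, the 16.1 kcal/mol of electronic energy to distort partner B and the electronic interaction energy of -21.0 kcal/mol between them add up to the barrier of 32.8 kcal/mol in electronic energy above the separated molecules at B3LYP-D3(BJ)/def2-SVP in the gas phase.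

How high is the climb from the complex, and where does the step end? The calculation gives a 46.8 kcal/mol barrier in electronic energy above the complex of the two partners at ωB97M-V/def2-TZVP//B3LYP-D3(BJ)/def2-SVP in the gas phase. At the end of the path stands a reaction energy of -13.8 kcal/mol in electronic energy between the minima at the two ends of the path at ωB97M-V/def2-TZVP//B3LYP-D3(BJ)/def2-SVP in the gas phase.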